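In `O=C1CC[N+:3](=[CH2:7])[N-:9]1.C[N:6]=[CH2:4]>>C[N:6]1[N:9]2C(=O)CC[N:3]2[CH2:7][CH2:4]1` two bonds have to be made, C7-C4 and N9-N6. No bond is drawn as breaking outright, yet C7-N3 drops to a single bond and C4-N6 drops to a single bond. The dipole is a five-membered ring with N3 and N9 as neighbours: N3 carries the formal positive charge and the methylene end C7, while N9 carries the formal negative charge and the carbonyl carbon. The imine brings C4 and N6, and N6 bears the methyl group. Once both new bonds exist, C7, N3, N9, N6 and C4 make up a second five-membered ring, fused to the first at N3-N9. At the transition state the reacting atoms form a ring of five atoms, and this saddle point is the exo one. As drawn, from left to right, this step is a 1,3-dipolar cycloaddition of an azomethine imine to an imine. This way round is computed here as a rival to the other one; whether partners of these two kinds take it in an experiment is not said here.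

How high is the barrier of this saddle point? What value does it take in each kind of energy, and what value at each level of theory on the same geometries? Where does the step end?

What follows is electronic energy at ωB97M-V/def2-TZVP on geometries from B3LYP-D3(BJ)/def2-SVP in the gas phase wherever nothing else is named, with each barrier counted from the separated molecules. On this basis the step faces a 15.3 kcal/mol barrier in electronic energy above the separated molecules at ωB97M-V/def2-TZVP//B3LYP-D3(BJ)/def2-SVP in the gas phase. Zero-point energy is the next term, and with it the step has a 17.2 kcal/mol barrier in electronic energy with zero-point energy above the separated molecules at ωB97M-V/def2-TZVP//B3LYP-D3(BJ)/def2-SVP in the gas phase. Going from electronic energy to electronic energy with zero-point energy at B3LYP-D3(BJ)/def2-SVP in the gas phase raises the barrier, counted from the separated molecules, by 1.9 kcal/mol. Thermal terms come next, and the calculation arrives at a 16.3 kcal/mol barrier in enthalpy above the separated molecules at ωB97M-V/def2-TZVP//B3LYP-D3(BJ)/def2-SVP in the gas phase.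

The free energy of activation is the difference in free energy between the transition state and the reactants in their standard state, the quantity that enters the rate constant in transition-state theory. For this step the value is a 30.3 kcal/mol barrier in free energy (harmonic, 1 atm) above the separated molecules at ωB97M-V/def2-TZVP//B3LYP-D3(BJ)/def2-SVP in the gas phase. Going from electronic energy to free energy (harmonic, 1 atm) at B3LYP-D3(BJ)/def2-SVP in the gas phase raises the barrier, counted from the separated molecules, by 15.0 kcal/mol. The treatment of the low modes is a further choice, and it gives a 30.1 kcal/mol barrier in free energy (low modes after Grimme, 1 atm) above the separated molecules at ωB97M-V/def2-TZVP//B3LYP-D3(BJ)/def2-SVP in the gas phase. The standard state is another choice, which gives a 28.4 kcal/mol barrier in free energy (harmonic, 1 M) above the separated molecules at ωB97M-V/def2-TZVP//B3LYP-D3(BJ)/def2-SVP in the gas phase. With both choices made, the step has a 28.2 kcal/mol barrier in free energy (low modes after Grimme, 1 M) above the separated molecules at ωB97M-V/def2-TZVP//B3LYP-D3(BJ)/def2-SVP in the gas phase. Going from electronic energy to free energy (low modes after Grimme, 1 M) at B3LYP-D3(BJ)/def2-SVP in the gas phase raises the barrier, counted from the separated molecules, by 12.9 kcal/mol.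

The geometries can stay as they are while the method for the energy is exchanged. The barrier in electronic energy above the separated molecules in the gas phase, always with the saddle point and the minima on both sides as optimised at B3LYP-D3(BJ)/def2-SVP, comes to 9.6 kcal/mol at B3LYP-D3(BJ)/def2-SVP, 16.4 kcal/mol at M06-2X/def2-TZVP, 13.8 kcal/mol at ωB97X-D/6-311+G(d,p), 16.1 kcal/mol at ωB97X-D/def2-TZVP and 15.3 kcal/mol at ωB97M-V/def2-TZVP. Each of these can be set against the energy of the geometry's own level. In electronic energy in the gas phase, the change from B3LYP-D3(BJ)/def2-SVP to M06-2X/def2-TZVP//B3LYP-D3(BJ)/def2-SVP raises the barrier, counted from the separated molecules, by 6.8 kcal/mol. Next, in electronic energy in the gas phase, the change from B3LYP-D3(BJ)/def2-SVP to ωB97X-D/6-311+G(d,p)//B3LYP-D3(BJ)/def2-SVP raises the barrier, counted from the separated molecules, by 4.2 kcal/mol. Finally, in electronic energy in the gas phase, the change from B3LYP-D3(BJ)/def2-SVP to ωB97X-D/def2-TZVP//B3LYP-D3(BJ)/def2-SVP raises the barrier, counted from the separated molecules, by 6.5 kcal/mol.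

Beyond the saddle point lies the fused product. The geometry's own level gives a -7.6 kcal/mol reaction energy in electronic energy between the minima at the two ends of the path at B3LYP-D3(BJ)/def2-SVP in the gas phase. The step has a -11.9 kcal/mol reaction energy in electronic energy between the minima at the two ends of the path at ωB97M-V/def2-TZVP//B3LYP-D3(BJ)/def2-SVP in the gas phase.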